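Drawn as `CC(=O)[CH:9]=[N+:8]=[N-:6].C1COC([C:5]#[N:3])O1>>CC(=O)[C@H:9]1[N:8]=[N:6][N:3]=[C:5]1C1OCCO1`, the step has an acetyl group on C9 of the diazo compound and, on C5 of the nitrile, a ring carbon that bears two oxygen atoms. As drawn, from left to right, this step is a 1,3-dipolar cycloaddition of a diazo compound to a nitrile. The diazo compound is a chain of three atoms: C9 bears one hydrogen atom besides the acetyl group and is doubly bonded to N8, N8 carries a formal positive charge and is doubly bonded to N6, and the terminal N6 carries a formal negative charge. The nitrile has a triple bond C5-N3, and the ring on C5 is a dioxolane, with its two oxygen atoms joined by a two-carbon bridge. Two bonds form: C9-C5 links the diazo carbon to the nitrile carbon, and N6-N3 links the terminal nitrogen to the nitrile nitrogen. C9-N8 drops to a single bond, and C5-N3 drops to a double bond. The new ring of the product runs through C9, N8, N6, N3 and C5; C9, now bonded to four different neighbours, is a stereocentre, and the formal charges of the diazo group are gone. In this class two molecules meet at the saddle point; level, geometries and harmonic frequencies: B3LYP-D3(BJ)/def2-SVP; ideal gases, 298.15 K, 1 atm each; barriers count from the separated molecules. A Gibbs free energy of activation adds to the electronic barrier the changes in zero-point energy, thermal enthalpy and, times minus the temperature, entropy. A correction of +14.1 kcal/mol leads from this step's barrier of 16.5 kcal/mol in electronic energy to 30.6 kcal/mol in free energy. +13.5 kcal/mol is the entropy term by itself: where two molecules moved and turned freely, one unit does so at the saddle point, and the rest has become vibration. Counted over 55 of the class's steps, the correction has a median of +14.0 kcal/mol; the middle four fifths reach from +12.5 kcal/mol to +14.7 kcal/mol; the step told here lies inside that range. On a further step of the class add 14.0 kcal/mol to the electronic barrier and keep a margin of 1.5 kcal/mol: that held in at least four of five counted steps. This step's own sum, 30.5 kcal/mol, misses the computed 30.6 kcal/mol by 0.1 kcal/mol: inside the margin.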